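What can be read off the drawing alone? The reactant `[H]/[N:1]=[C:7](\N)[CH2:4][CH:2](C)[CH2:8]O` carries an imine nitrogen N1 on C7, and C7 also bears an amino group. C7 is joined to the methylene carbon C4, C4 to C2, and C2 to C8. A methyl group sits on C2, a hydroxyl group on C8, and H8 is one of the hydrogens on C8. The products are `N[C:7]([NH2:1])=[CH2:4]` and `C/[CH:2]=[CH:8]\O`. So the list of changes can be read directly. N1-H8 forms. C8-H8 breaks. C2-C4 breaks. C8-C2 rises to a double bond, C7-C4 rises to a double bond, and C7-N1 drops to a single bond. The six atoms N1, C7, C4, C2, C8 and H8 make up the ring of the transition state.

What would one expect before any number is known? The forecaster pictured all six atoms moving in a single cyclic shift, and it reasoned that nothing would call for a second stage. The forecaster thought the barrier of such a fragmentation should be intrinsically high because a carbon-carbon single bond is given up for new double bonds only. It reasoned that the basic nitrogen would bind the migrating hydrogen strongly, that the hydroxyl group would stabilise the positive character growing on C8, and that the amino group would stabilise the new double bond at C7. The forecaster expected the nitrogen to pull, so that C8-H8 would stretch before N1-H8 became a real bond. The forecaster judged that the energy cost of the fragmentation would push the transition state toward the products, but it thought the cyclic shift would keep it balanced in the middle.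

Before any of this can be tested, what do the quantities mean? On the energies, the level is B3LYP-D3(BJ)/def2-SVP in the gas phase and the energies are given in electronic energy, unless something else is named; a barrier is counted from the minimum at the reactant end of the path. On the bonds, the bond orders are of Wiberg's kind, in the IAO basis and the charges are IAO charges.

Where do the three sigma bonds stand at the start of the stretch? The calculation gives a point there: at 2% of the stretch of the path in which the bonds change the electronic energy at B3LYP-D3(BJ)/def2-SVP in the gas phase is 20.0 kcal/mol above the minimum at the reactant end of the path, with N1-H8 at 1.84 Å (bond order 0.06), C8-H8 at 1.09 Å (0.89), C2-C4 at 1.65 Å (0.94).

How high does the path go from there? The top of the path is a barrier of 63.1 kcal/mol in electronic energy above the minimum at the reactant end of the path at B3LYP-D3(BJ)/def2-SVP in the gas phase. On the same geometries the calculation also gives a barrier of 67.9 kcal/mol in electronic energy above the minimum at the reactant end of the path at ωB97M-V/def2-TZVP//B3LYP-D3(BJ)/def2-SVP in the gas phase. On the height: the blind forecast of 46.0 kcal/mol for the barrier in electronic energy above the minimum at the reactant end of the path at B3LYP-D3(BJ)/def2-SVP in the gas phase came out 17.1 kcal/mol too low.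

Where along the bond changes does that top lie? According to the calculation, the transition state comes at 57% of the stretch of the path in which the bonds change. On the position: the blind forecast that the transition state would be central does not hold: judged by how far the bond changes have come, the transition state is late.

Is there any second stage on the way? On the shape of the path: the forecast that the path would run in one stage holds: the path runs in one stage.

Which of the two bonds to H8 moves ahead of the other? The calculation locates the midpoints: C8-H8 is half changed at 51% of the stretch of the path in which the bonds change, and N1-H8 is half changed at 51% of that stretch. On the sequence: the blind forecast that C8-H8 would change before N1-H8 along the path stays open: the calculation does not settle it.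

What remains is to look at H8 and at the two fragments near the product end, where the calculation gives this: at 98% of the stretch of the path in which the bonds change the electronic energy at B3LYP-D3(BJ)/def2-SVP in the gas phase is 49.7 kcal/mol above the minimum at the reactant end of the path, with N1-H8 at 1.03 Å (bond order 0.86), C8-H8 at 1.96 Å (0.05), C2-C4 at 2.50 Å (0.08).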